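Start with what nobody can dispute: all four paths begin from the same pair of molecules, the diene `COC/[CH:5]=[CH:4]/[CH:3]=[CH2:7]` and the aldehyde `CC(=O)OC[CH:2]=[O:6]`. The numbering on these two structures serves every path alike. C2 is the carbonyl carbon and carries the acetoxymethyl group, and O6 is its oxygen. C7 is the methylene end of the diene, and C5 is the other end, the carbon that bears the methoxymethyl group. Every path closes a ring of six atoms that holds O6. In every product C3-C4 rises to a double bond, while C2-O6 drops to a single bond, C4-C5 drops to a single bond and C7-C3 drops to a single bond.

What, then, differs? The exo meta path is drawn as `COC/[CH:5]=[CH:4]/[CH:3]=[CH2:7].CC(=O)OC[CH:2]=[O:6]>>COC[C@@H:5]1[CH:4]=[CH:3][CH2:7][C@@H:2](COC(C)=O)[O:6]1`; there C7-C2 forms and C5-O6 forms, and the endo meta path makes the same bonds. The endo ortho path is drawn as `COC/[CH:5]=[CH:4]/[CH:3]=[CH2:7].CC(=O)OC[CH:2]=[O:6]>>COC[C@@H:5]1[CH:4]=[CH:3][CH2:7][O:6][C@@H:2]1COC(C)=O`; there C5-C2 forms and C7-O6 forms, and the exo ortho path makes the same bonds. Within each pair the paths go by their names, endo and exo, with the acetoxymethyl group as the reference. The products are `COC[C@@H]1C=CC[C@@H](COC(C)=O)O1` for exo meta, `COC[C@H]1C=CC[C@@H](COC(C)=O)O1` for endo meta, `COC[C@@H]1C=CCO[C@@H]1COC(C)=O` for endo ortho and `COC[C@@H]1C=CCO[C@H]1COC(C)=O` for exo ortho.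

Two things remain unknown, and nothing drawn so far settles them. Which orientation, and which name within it, carries the lowest barrier? And what at the transition state goes along with any gap?

Before any height, ask what each saddle point looks like. In all four the reacting atoms form a ring of six atoms. A definition comes before any further claim: by bond order is meant the Wiberg bond order in the IAO basis, by charge the IAO charge, at B3LYP-D3(BJ)/def2-SVP. How far have the two new bonds come? On average the two forming bonds stand at 41% of their change in bond order at the transition state of the exo meta path, and on average the two forming bonds stand at 43% of their change in bond order at the transition state of the endo ortho path. Next, on average the two forming bonds stand at 40% of their change in bond order at the transition state of the endo meta path, and on average the two forming bonds stand at 41% of their change in bond order at the transition state of the exo ortho path. Where do the saddle points stand on their paths? The transition state is central in all four paths.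

Heights need a convention too: unless something else is named, barriers are counted from the separated molecules and given in electronic energy, in the gas phase, at ωB97M-V/def2-TZVP//B3LYP-D3(BJ)/def2-SVP. How high, then, is each barrier? In rising order of the barrier in electronic energy above the separated molecules at ωB97M-V/def2-TZVP//B3LYP-D3(BJ)/def2-SVP in the gas phase: the endo meta path, 19.1 kcal/mol; the exo meta path, 21.6 kcal/mol; the endo ortho path, 22.9 kcal/mol; the exo ortho path, 25.9 kcal/mol. Within the meta pair, the barrier in electronic energy above the separated molecules at ωB97M-V/def2-TZVP//B3LYP-D3(BJ)/def2-SVP in the gas phase of the endo meta path lies 2.5 kcal/mol below that of the exo meta path. The endo meta path is favoured over the exo meta path, of the paths computed. Across the endo pair, the barrier in electronic energy above the separated molecules at ωB97M-V/def2-TZVP//B3LYP-D3(BJ)/def2-SVP in the gas phase of the endo meta path lies 3.8 kcal/mol below that of the endo ortho path. Does the product side tell the paths apart as well? In rising order of the reaction energy in electronic energy between the separate, relaxed molecules of the two sides at ωB97M-V/def2-TZVP//B3LYP-D3(BJ)/def2-SVP in the gas phase: the endo meta path, -29.2 kcal/mol, and the exo ortho path, -29.1 kcal/mol, and the exo meta path, -29.0 kcal/mol, about the same; the endo ortho path, -26.8 kcal/mol.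

A sceptic next asks about the synchronicity of the two new bonds at each saddle point. In rising order of the synchronicity at the transition state: the endo meta path, 0.78, and the exo meta path, 0.82, about the same; the endo ortho path, 0.88, and the exo ortho path, 0.91, about the same. Which new bond has come further on the endo meta path? At the transition state of the endo meta path, C7-C2 is further along than C5-O6.

That leaves the charge, and the atom to check is O6, the carbonyl oxygen that ends up in the ring. The meta paths show O6 with a charge of -0.46 e at the transition state of the exo meta path and O6 with a charge of -0.49 e at the transition state of the endo meta path. The ortho paths show O6 with a charge of -0.44 e at the transition state of the endo ortho path and O6 with a charge of -0.43 e at the transition state of the exo ortho path. Does the charge on O6 go along with the barrier here?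

Among the four paths, in every pair that differs in both, the lower barrier in electronic energy above the separated molecules at ωB97M-V/def2-TZVP//B3LYP-D3(BJ)/def2-SVP in the gas phase goes with the more negative charge on O6 at the transition state; in two further pairs the barrier differs though that charge does not.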